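Read the drawing first, `[CH:4]#[N+:5][NH-:6].C1CC1[C:3]#[CH:8]>>C1CC1[c:3]1[nH:6][n:5][cH:4][cH:8]1`: a cyclopropyl group sits on C3, and C8, C4 and N6 each carry one hydrogen. The step drawn here, read from left to right, is a 1,3-dipolar cycloaddition of a nitrile imine to an alkyne. The nitrile imine, `[CH:4]#[N+:5][NH-:6]`, is a chain of three atoms: C4 is triply bonded to N5, which bears the positive charge, and N5 is bonded to N6, which bears the negative charge. The alkyne, `[CH:8]#[C:3]C1CC1`, has its triple bond between C3 and C8. Two bonds form: C4-C8 joins the carbon end of the chain to the hydrogen-bearing alkyne carbon, and N6-C3 joins the nitrogen end to the cyclopropyl-bearing one. The product, `[cH:4]1[cH:8][c:3](C2CC2)[nH:6][n:5]1`, is a five-membered ring without formal charges, and neither C4-N5 nor C8-C3 stays a triple bond. Each barrier stands above the separated molecules; nothing was optimised in a solvent model: the gas-phase geometries are kept, and the energy in such a model is computed on them as they are; every barrier here is an electronic energy at B3LYP-D3(BJ)/def2-SVP. In the gas phase this step's barrier is 6.9 kcal/mol; in a conductor-like polarizable continuum model of toluene it is 8.3 kcal/mol, a shift of +1.4 kcal/mol with the change of medium. With 341 steps of this class counted, the shifts centre on a median of +1.2 kcal/mol, with eight of ten inside +0.8 kcal/mol to +1.7 kcal/mol; this step is one of the counted; it lies within that span. As for a further step of this class, its barrier in the gas phase plus 1.2 kcal/mol stands for the one in the conductor-like model of toluene; the margin that goes with the estimate is 0.5 kcal/mol (so far does the span reach from its median); that margin is on the change of medium alone. This step's barrier by the rule is 6.9 kcal/mol plus 1.2 kcal/mol, which is 8.1 kcal/mol; in the conductor-like model of toluene the calculation finds 8.3 kcal/mol; the two lie 0.2 kcal/mol apart, inside the margin; the barrier in the gas phase, left as it is, lies 1.4 kcal/mol from the value computed in the conductor-like model of toluene.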